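The forecaster could see the structures, the bonds that change, the level and the medium; it could see no number of the calculation.

As drawn, the reaction is `O=c1o[cH:8][cH:6][cH:2][cH:3]1.CC(=O)O[CH:4]=[C:5](C)C>>CC(=O)O[C@H:4]1[C@H:3]2C(=O)O[C@H:8]([CH:6]=[CH:2]2)[C:5]1(C)C`. As drawn, from left to right, this step is a Diels-Alder reaction of a 2-pyrone with an alkene. Partner A is `O=c1[cH:3][cH:2][cH:6][cH:8]o1`, which bears C2, C3, C6 and C8, and partner B is `CC(=O)O[CH:4]=[C:5](C)C`, which bears C4 and C5.

What do the drawn structures settle? Partner A is a six-membered ring. Its carbonyl carbon stands between the ring oxygen and C3, while C8 is joined to the ring oxygen, and C6 and C2 link C8 to C3. In partner B, C4 bears the ester oxygen and C5 bears two methyl groups. Two bonds form, C3-C4 and C8-C5. C4-C5, C3-C2 and C6-C8 drop to single bonds and C2-C6 rises to a double bond. In the product the lactone remains as a bridge between C3 and C8.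

What should the saddle point look like? The forecaster reasoned that the ester oxygen on C4 would feed electron density into the alkene and make C5 the nucleophilic end. It reasoned that the ring oxygen and the lactone carbonyl would polarize the pyrone and leave C8 the end most eager to take up that density. It expected C8-C5 to be the shorter forming bond. The two methyl groups on C5 should resist close approach, and the forecaster judged that this would moderate the difference between the two bonds. Both forming bonds should still be open at the saddle point, and the forecaster pictured that point as central between reactant and product.

What should the climb cost? The pyrone would have to give up its conjugation, and the partners would be only mildly matched in electron demand. The forecaster assumed that the two methyl groups would add to that cost.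

How high is the barrier? Barriers are counted from the complex of the two partners; unless something else is named they are given in electronic energy, in the gas phase, at ωB97M-V/def2-TZVP//B3LYP-D3(BJ)/def2-SVP. With the saddle point and the minima on both sides kept as optimised at B3LYP-D3(BJ)/def2-SVP, the barrier in electronic energy above the complex of the two partners in the gas phase comes to 26.0 kcal/mol at B3LYP-D3(BJ)/def2-SVP, 26.0 kcal/mol at M06-2X/6-311+G(d,p), 27.8 kcal/mol at M06-2X/def2-TZVP, 29.7 kcal/mol at ωB97X-D/6-311+G(d,p) and 28.1 kcal/mol at ωB97M-V/def2-TZVP. The blind forecast of 27.0 kcal/mol for the barrier in electronic energy above the complex of the two partners at ωB97M-V/def2-TZVP//B3LYP-D3(BJ)/def2-SVP in the gas phase was 1.1 kcal/mol too low, which counts as a hit. The calculation closes the path with a reaction energy of -21.4 kcal/mol in electronic energy between the minima at the two ends of the path at ωB97M-V/def2-TZVP//B3LYP-D3(BJ)/def2-SVP in the gas phase.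

Which frontier orbitals face each other across the complex? Partner B brings the HOMO of partner B at -6.3 eV at B3LYP-D3(BJ)/def2-SVP, and partner A brings the LUMO of partner A at -1.9 eV at B3LYP-D3(BJ)/def2-SVP. The gap from the HOMO of partner B to the LUMO of partner A at B3LYP-D3(BJ)/def2-SVP, 4.4 eV, is smaller than the gap from the HOMO of partner A to the LUMO of partner B at B3LYP-D3(BJ)/def2-SVP, 6.5 eV.

How much charge passes between the partners? Bond orders are Wiberg bond orders in the IAO basis and charges are IAO charges, at B3LYP-D3(BJ)/def2-SVP. Partner B has given up 0.11 e of charge at the transition state, and partner A has taken up 0.11 e of charge at the transition state.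

How long are the forming bonds at the saddle point? The optimised structure has a C3-C4 distance of 2.34 Å at the transition state. The forecast of 2.45 Å for C3-C4 was 0.11 Å too long, which counts as a hit. At the other new bond it has a C8-C5 distance of 2.07 Å. The forecast of 2.25 Å for C8-C5 was 0.18 Å too long. The finished bonds of the product stand at a C3-C4 distance of 1.56 Å at the product end of the path and a C8-C5 distance of 1.56 Å.

How far have the bonds come? The forming bonds carry a bond order of 0.33 for C3-C4 at the transition state and a bond order of 0.46 for C8-C5. Along the old diene chain the calculation has a bond order of 1.52 for C2-C6, a bond order of 1.35 for C3-C2 and a bond order of 1.28 for C6-C8. The alkene of partner B stands at a bond order of 1.34 for C4-C5. C3-C4 has covered 35% of the way to its product bond order, and C8-C5 has covered 49% of the way to its product bond order. The two forming bonds have made 42% of their change in bond order on average. Along the path the bonds change in one stage. The blind forecast that the transition state would be central holds: the saddle point is central.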